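Look at what sits around the reacting atoms in this drawing: `c1(OCCCn2cc(/c([nH:1][c:8]2=[O:4])=N/[H])-c2cc(Cl)c(Cl)cc2)ccccc1.C[OH:9]>>c1ccccc1OCCCn1[c:8]([OH:4])[n:1]/c(c(c1)-c1cc(Cl)c(cc1)Cl)=N\[H].C[OH:9]`. You see N1 in the ring carrying H1, and right beside it C8 carrying O4 as a carbonyl group. What else is close by? C8 is also bonded to the ring nitrogen that bears the phenoxypropyl chain, and the other neighbour of N1 is the ring carbon with the imino group. The dichlorophenyl group stands on the ring carbon next to that imino carbon. The methanol brings O9, which carries H9.

The step is a proton shift from a nitrogen to the oxygen of the carbonyl group beside it, with methanol carrying the proton.

Which bonds have to change? N1-H1 and H9-O9 must break, while O4-H9 and H1-O9 must form. In the product, O4 is a hydroxyl oxygen carrying the former H9, N1 has lost its hydrogen, and the methanol holds the former H1 on O9.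

What would you expect from the drawing alone? The forecaster was given the structures, the bonds that change, the method and the questions, and no number. The forecaster reasoned that a methanol bridge would make the shift far cheaper than an unassisted one. The forecaster judged that the basic ring carbonyl should help a little more. The forecaster expected an uphill step, so the transition state should lie toward the product with both protons advanced. The forecaster reasoned that O4 would hold H9 closely on becoming a hydroxyl oxygen. H1 should lie closer to O9 than to N1, because the N1-H1 bond should stretch readily.

Now compare the pictures. In the reactant you find N1-H1 of length 1.02 Å at the path's reactant end and an H9-O9 distance of 0.97 Å in the path's first minimum. And at the transition state? The computed structure has an O4-H9 length of 1.24 Å and H1-O9 at 1.15 Å and N1-H1 at 1.36 Å and H9-O9 at 1.19 Å in the transition state. On the bond to the carbonyl oxygen, the guess of 1.17 Å for O4-H9 was 0.07 Å too short. The forecast of 1.20 Å for H1-O9 ended up 0.05 Å too long.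

GFN2-xTB supplied the Wiberg bond orders. How far has each bond changed at the saddle point, then? The forming bonds show O4-H9 with a bond order of 0.39 at the saddle point and H1-O9 with a bond order of 0.52. The breaking bonds show N1-H1 with a bond order of 0.34 and H9-O9 with a bond order of 0.45. Around C8, the structure has N1-C8 with a bond order of 1.37 and C8-O4 with a bond order of 1.32. Then, in the product, you have O4-H9 measuring 1.00 Å at the path's end and an H1-O9 distance of 0.98 Å in the path's last minimum.

Now the energy. How high is the climb?

Structures and energies are those of OrbMol v2, which is a neural network potential. The potential imitates ωB97M-V/def2-TZVPD. A small network taught on like steps at the potential's target DFT level adjusted the electronic energies and left the geometries unchanged. Gas-phase electronic energy is meant, counted from the complex of both partners. This step has a barrier of 19.5 kcal/mol. The blind forecast of 19.0 kcal/mol for the barrier turned out 0.5 kcal/mol too low. The barrier counts from a single conformer and arrangement of the partners, and a lower one is not ruled out.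

And the other side of the step? You are left with an energy change of 11.6 kcal/mol between the path's two minima, the products staying together as one complex. Zero-point energy is left out of the electronic energies, and a hydrogen moves in this step.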